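`COC(=O)CC[C:6](CCC(=O)OC)=[O+:8][O-:2]`

Two identical chains sit on the reacting carbon C6, each made of two methylene groups with a methyl ester at its end: `COC(=O)CC[C:6](CCC(=O)OC)=[O+:8][O-:2]>>COC(=O)CC[C:6]1(CCC(=O)OC)[O:8][O:2]1`. As drawn, from left to right, this step is a closure of a carbonyl oxide to a dioxirane. The molecule on the left is neutral as a whole and carries two formal charges on adjacent atoms, a positive one on O8 and a negative one on O2. C6 has three neighbours there, namely the two methylene carbons of the chains and O8, to which it is joined by a double bond; it bears no hydrogen. O8 stands between C6 and O2, and O2 is a terminal oxygen with O8 as its one neighbour. The ester carbonyl carbon of each chain stands three bonds from C6. The molecule on the right contains a three-membered ring made of one carbon and two oxygens, and it carries no formal charge. C6-O2 is the one new bond on the product side, and it joins the terminal oxygen to the carbon. No bond is gone on the product side; C6-O8 drops to a single bond. C6 has four neighbours on the right, the two methylene carbons and both oxygens, all through single bonds. By reaction energy is meant the difference between the reactant and the product, each at its lowest located minimum; electronic energies in the gas phase are used throughout; the geometries come from B3LYP-D3(BJ)/def2-SVP and stay the same at both levels. This step's reaction energy reads -17.8 kcal/mol at B3LYP-D3(BJ)/def2-SVP and -16.2 kcal/mol at B3LYP-D3(BJ)/def2-TZVP; the shift is +1.6 kcal/mol. Within the class, over 32 counted steps, the median shift is +2.0 kcal/mol, with eight of ten between +1.1 kcal/mol and +2.6 kcal/mol; among those counted, this step lies inside that span. With a further step of this class in hand, the class's rule gives that step's reaction energy at B3LYP-D3(BJ)/def2-TZVP as the one at B3LYP-D3(BJ)/def2-SVP plus 2.0 kcal/mol, allowing 0.9 kcal/mol, that span's farthest reach from its median; it is the shift's spread that the margin measures: how near either level comes to the true value is another matter. Worked on this step, -17.8 kcal/mol plus 2.0 kcal/mol makes -15.8 kcal/mol, where B3LYP-D3(BJ)/def2-TZVP gives -16.2 kcal/mol, a gap of 0.4 kcal/mol, inside the margin; if the 2.0 kcal/mol is left out, the gap comes to 1.6 kcal/mol.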